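`CO[C:5](=[O:8])[N-:1][N+:3]#[C:9]C(F)(F)F`

Study notes, drawing first. C9 carries the trifluoromethyl group and is triple-bonded to N3, which has the formal positive charge. N3 is bonded to N1, which has the formal negative charge. N1 is bonded to C5, and C5 carries the methoxy group and the doubly bonded O8. So the open chain runs C9, N3, N1, C5, O8, with the trifluoromethyl group at one end and the methoxy group next to the other.

Whole step as drawn: `CO[C:5](=[O:8])[N-:1][N+:3]#[C:9]C(F)(F)F>>CO[c:5]1[o:8][c:9](C(F)(F)F)[n:3][n:1]1`. As drawn, from left to right, this step is a ring closure of an N-acyl nitrile imine to a 1,3,4-oxadiazole. The ring closes through the carbonyl oxygen of the alkoxycarbonyl group on nitrogen, not through that group's alkoxy oxygen.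

For the bonds, the charges are IAO charges and the bond orders are of Wiberg's kind, in the IAO basis. On the right, the product has a five-membered ring. Its ring holds two nitrogens, two carbons and one oxygen. One bond is drawn as new, C9-O8, and nothing is drawn as broken. Drawn with alternating bonds, N1-C5 rises to a double bond and C5-O8 drops to a single bond. The formal charges on N1 and N3 are gone on the right, and the trifluoromethyl group and the methoxy group stay on their carbons. Apart from C9-O8, the computed bond orders also shift on N3-N1, N1-C5, C9-N3 and C5-O8.

Conventions for the energies: the level is B3LYP-D3(BJ)/def2-SVP in the gas phase, the energies are given in electronic energy and a barrier is counted from the minimum at the reactant end of the path, unless something else is named.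

Now the path. Along the path the bonds change in one stage. The bond to watch is C9-O8: 25% into the stretch of the path in which the bonds change, the electronic energy at B3LYP-D3(BJ)/def2-SVP in the gas phase stands at 13.0 kcal/mol above the minimum at the reactant end of the path; C9-O8 is 2.28 Å long (bond order 0.18).

Where does the transition state lie? The transition state lies at 36% of the stretch of the path in which the bonds change. How high is it? The climb comes out as a 13.4 kcal/mol barrier at B3LYP-D3(BJ)/def2-SVP in the gas phase, in electronic energy, above the minimum at the reactant end of the path. Beside it stands a 10.6 kcal/mol barrier at ωB97M-V/def2-TZVP//B3LYP-D3(BJ)/def2-SVP in the gas phase, in electronic energy, above the minimum at the reactant end of the path.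

How far has the bond change come at the transition state? Judged by how far the bond change has come at the transition state, 22% (under 40% early, over 60% late), the transition state is early; the per cent of the stretch says where it lies on the way, which is another measure. At what point of the stretch is the new bond C9-O8 at the midpoint of its change? C9-O8 has made half of its change by 61% of the stretch of the path in which the bonds change.

Now C9 and O8 again: 77% into the stretch of the path in which the bonds change, the electronic energy at B3LYP-D3(BJ)/def2-SVP in the gas phase stands at 1.5 kcal/mol above the minimum at the reactant end of the path; C9-O8 is 1.69 Å long (bond order 0.75).

From the point at 77% of that stretch the energy has 23.7 kcal/mol yet to fall to the minimum at the product end of the path. The step has a -22.2 kcal/mol reaction energy at B3LYP-D3(BJ)/def2-SVP in the gas phase, in electronic energy, between the minima at the two ends of the path. B3LYP-D3(BJ)/def2-SVP puts this step's reaction energy too high: on the same geometries ωB97M-V/def2-TZVP gives -32.6 kcal/mol.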